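`C=[C:2](C)[CH:9]([OH:3])[C:8](C(C)C)=[O:6]`

Student: If a paper quotes a barrier for this α-ketol rearrangement, how much does the number depend on the level named beside it?

Tutor: Start with the ring of atoms in which the bonds change. At the saddle point the reacting atoms form a ring of six: C2, C9, O3, H3, O6 and C8. Now read the reactant, `C=[C:2](C)[CH:9]([OH:3])[C:8](C(C)C)=[O:6]`. C9 carries the hydroxyl group O3-H3 and the isopropenyl carbon C2, and its neighbour C8 is the ketone carbon, bearing O6 and the isopropyl group. In the product, `C=[C:2](C)[C:8](C(C)C)([OH:6])[CH:9]=[O:3]`, the roles of the two carbons are exchanged. C8-C2 forms and C9-C2 breaks, which moves the isopropenyl group from one carbon to its neighbour. O6-H3 forms and O3-H3 breaks, which hands the hydrogen from one oxygen to the other. C9-O3 rises to a double bond, giving an aldehyde, and C8-O6 drops to a single bond, giving a tertiary alcohol. Two bonds form, two break, all in the same step.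

The structures tell us which bonds change. What they leave open is this: how high is the saddle point above the reactant, and how far does the answer differ from one level to another? Before any energy, the convention: energies are given in electronic energy at B3LYP-D3(BJ)/def2-SVP in the gas phase, unless something else is named, and a barrier is counted from the minimum at the reactant end of the path. The saddle point and the minima on both sides were optimised at that level, and every other level is a single point on those structures.

At the geometry's own level the calculation finds a barrier in electronic energy above the minimum at the reactant end of the path at B3LYP-D3(BJ)/def2-SVP in the gas phase that comes to 43.6 kcal/mol. The product end of the path comes with a reaction energy of 4.5 kcal/mol in electronic energy between the minima at the two ends of the path at B3LYP-D3(BJ)/def2-SVP in the gas phase.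

Now turn to the second level. That yields a barrier in electronic energy above the minimum at the reactant end of the path at B3LYP/def2-SVP//B3LYP-D3(BJ)/def2-SVP in the gas phase that comes to 44.1 kcal/mol. Between these two, at B3LYP-D3(BJ)/def2-SVP, in electronic energy, the D3(BJ) dispersion term moves the barrier, counted from the minimum at the reactant end of the path, by 0.5 kcal/mol, which counts as about the same. The same single points put the product at a reaction energy of 5.3 kcal/mol in electronic energy between the minima at the two ends of the path at B3LYP/def2-SVP//B3LYP-D3(BJ)/def2-SVP in the gas phase.

Then comes the last level. Here the computed result is a barrier in electronic energy above the minimum at the reactant end of the path at M06-2X/def2-TZVP//B3LYP-D3(BJ)/def2-SVP in the gas phase that comes to 45.9 kcal/mol, and for the two ends of the path a reaction energy of 4.3 kcal/mol in electronic energy between the minima at the two ends of the path at M06-2X/def2-TZVP//B3LYP-D3(BJ)/def2-SVP in the gas phase. Set against the geometry's own level, in electronic energy in the gas phase, the change from B3LYP-D3(BJ)/def2-SVP to M06-2X/def2-TZVP//B3LYP-D3(BJ)/def2-SVP raises the barrier, counted from the minimum at the reactant end of the path, by 2.3 kcal/mol.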